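What the forecaster had: the structures, the bonds that change, the level and the medium. What it lacked: every number of the calculation. The step as drawn: `c1(cccc(Cn2ccc3ccc(cc32)NC(=O)C(C)(C)C)c1)-c1[c:6]([cH:9][c:1](cc1)F)OC.[CH3:4]>>C1=C(c2cc(Cn3ccc4c3cc(cc4)NC(=O)C(C)(C)C)ccc2)[C:6]([C@@H:9]([CH3:4])[C:1](=C1)F)OC`

The drawing shows an addition of a small carbon radical to a ring carbon of a six-membered aromatic ring.

In the substrate C9 is a ring carbon bearing hydrogen, flanked by C6 with the methoxy group and C1 with fluorine. C9-C4 is the bond that forms. In the product C9 carries the methyl group and its hydrogen, and C6 is drawn as the radical carbon.

The forecaster reasoned that attack at C9 would spread the unpaired electron over C6, C1 and the ring carbon para to C9. It expected the methoxy oxygen to give slight stabilisation to the neighbouring radical centre. It expected weaker help from fluorine. The forecaster thought the aryl substituent would offer little conjugative help, and it judged the indole and pivalamide portion a spectator. The forecaster pictured methyl as a small and nearly neutral radical, and it expected small polar effects. It assumed that the substituent effects would nearly cancel. The forecaster assumed an electronic barrier like that of methyl attack on a benzene ring. It reasoned that joining two species into one would add an entropy penalty on top. The forecaster concluded that these two terms would make up the free energy barrier. It reasoned that the step would release energy at a cost to the ring, and it expected an early transition state with the forming bond long.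

Now the energies. For these notes, numbers mean gas-phase free energy (1 atm, 298 K, low modes after Grimme), measured from the separated molecules. The neural network potential OrbMol v2 yielded both energies and geometries.

Addition of the methyl radical at C9 has a barrier that comes to 20.3 kcal/mol. The blind guess of 15.0 kcal/mol for the barrier ended up 5.3 kcal/mol too low. For the whole step the calculation reports a reaction energy that comes to -1.7 kcal/mol between the separated, relaxed molecules of both sides. A single starting conformer underlies the barrier.

Geometry next, beginning with the ring around the attacked carbon. The substrate's ring has C6-C9 of length 1.39 Å at the start of the path and a C9-C1 distance of 1.38 Å at the reactant end of the path. The same two bonds appear as a C6-C9 distance of 1.42 Å at the transition state and a C9-C1 distance of 1.41 Å in the transition state. The same pair then shows C6-C9 at 1.50 Å at the end of the path and a C9-C1 distance of 1.49 Å at the product end.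

Now the new bond. The computed structure shows C9-C4 measuring 1.55 Å in the path's last minimum. Set against that stands a C9-C4 distance of 2.16 Å at the saddle point. The guess of 2.30 Å for C9-C4 was 0.14 Å too long. The potential was fitted to ωB97M-V in def2-TZVPD. A fit to DFT on related steps raised the energy of the separated reactants by four tenths of a kcal/mol.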